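`C[N+:4](C)([O-:6])[CH2:1][C:7]#[C:8]c1ccco1`

What does swapping the phenyl group on C8 for a 2-furyl group do to this rearrangement?

Start with the single change. Two molecules differ in the group on C8 and in nothing else: one carries a 2-furyl ring and the other a phenyl ring. Here is the 2-furyl reaction as drawn, with labels on the reacting atoms: `C[N+:4](C)([O-:6])[CH2:1][C:7]#[C:8]c1ccco1>>C[N:4](C)[O:6][C:8](c1ccco1)=[C:7]=[CH2:1]`. Its phenyl partner is `C[N+:4](C)([O-:6])[CH2:1][C:7]#[C:8]c1ccccc1`. Now read the drawing with care. O6 carries the negative charge and N4 the positive one. C8-O6 forms and C1-N4 breaks, and the oxygen stays on its nitrogen throughout. The product is `[CH2:1]=[C:7]=[C:8]([O:6][N:4](C)C)c1ccco1`, where C7-C1 has risen to a double bond and C7-C8 has dropped from a triple to a double bond. The varied group therefore sits directly on an atom that gains a bond, while C1 lies two bonds away from C8 along the chain.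

That leaves some open questions. Does the group on C8 touch the barrier, and by how much? Does the transition state change at the bond being made on C8, or at the bond being broken at the other end of the chain? Does the end point of the step move?

Take the barrier to begin with. For the energies, unless something else is named, an energy here is an electronic energy at ωB97M-V/def2-TZVP on geometries from B3LYP-D3(BJ)/def2-SVP in the gas phase and a barrier is counted from the reactant at its lowest located minimum. From the phenyl member to the 2-furyl member the barrier in electronic energy above the reactant at its lowest located minimum at ωB97M-V/def2-TZVP//B3LYP-D3(BJ)/def2-SVP in the gas phase goes up by 1.4 kcal/mol, from 23.1 kcal/mol to 24.5 kcal/mol.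

Now look inside each transition state. By bond order is meant the Wiberg bond order in the IAO basis, at B3LYP-D3(BJ)/def2-SVP. The group stands on C8, and the bond to start with is C8-O6. Has it come as far as C1-N4? At the transition state of the 2-furyl member, C1-N4 is further along than C8-O6, and at the transition state of the phenyl member, C1-N4 is further along than C8-O6. Next, put the two members side by side, bond by bond: the two members are about the same in the mean share of their change in bond order that the two forming and breaking bonds have made, the share of its change in bond order that C8-O6 has made and the share of its change in bond order that C1-N4 has made, all at the transition state. As for the place of the saddle point on the path, the transition state is early in both members.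

How evenly do the two bonds change in each member? The synchronicity at the transition state of the 2-furyl member, 0.62, is smaller than that at the transition state of the phenyl member, 0.68.

Where does the step end? The reaction energy in electronic energy between the reactant and the product, each at its lowest located minimum at ωB97M-V/def2-TZVP//B3LYP-D3(BJ)/def2-SVP in the gas phase for the phenyl member, -12.8 kcal/mol, and that for the 2-furyl member, -12.8 kcal/mol, are about the same.

And what do the barriers look like at the level of the geometries themselves? The barrier in electronic energy above the reactant at its lowest located minimum at B3LYP-D3(BJ)/def2-SVP in the gas phase for the phenyl member, 13.2 kcal/mol, is lower than that for the 2-furyl member, 14.3 kcal/mol.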